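Start from the groups at the reacting atoms in `CCC(=O)[N-:3][N+:6](C)=[CH2:7].Cl[C:5]#[CH:1]>>CCC(=O)[N:3]1[N:6](C)[CH2:7][CH:1]=[C:5]1Cl`. In `CCC(=O)[N-:3][N+:6](C)=[CH2:7]` N3 carries the formal negative charge and the propanoyl group, whose carbonyl carbon is bonded straight to N3. Its neighbour N6 carries the formal positive charge and a methyl group, and N6 is double-bonded to C7, a methylene end with two hydrogens. In `Cl[C:5]#[CH:1]` the triple bond runs between C5, which bears chlorine, and C1, which bears one hydrogen. As drawn, from left to right, this step is a 1,3-dipolar cycloaddition of an azomethine imine to an alkyne. The three-atom chain N3, N6, C7 is one reacting unit, and the alkyne's C1-C5 is the other. The new C7-C1 bond joins the methylene end to the hydrogen-bearing alkyne carbon, and the new N3-C5 bond joins the acylated nitrogen to the chlorine-bearing one. C7-N6 drops to a single bond and C1-C5 drops to a double bond. What is new in `CCC(=O)[N:3]1[C:5](Cl)=[CH:1][CH2:7][N:6]1C` is a five-membered ring, with N3 and N6 now neutral and with chlorine and hydrogen on the two ends of a ring double bond. Geometries from B3LYP-D3(BJ)/def2-SVP; on them electronic energies in the gas phase, barriers from the separated molecules. From B3LYP/def2-SVP to B3LYP-D3(BJ)/def2-SVP this step's barrier goes from 14.2 kcal/mol to 5.8 kcal/mol: by -8.4 kcal/mol. Computed alike, 392 steps of its class show a median move of -8.6 kcal/mol; the middle eight tenths reach from -10.1 kcal/mol to -7.3 kcal/mol: this step lies inside that span. In eight of ten or more of these steps the class's median, added to the barrier at B3LYP/def2-SVP, gave the barrier at B3LYP-D3(BJ)/def2-SVP to within 1.5 kcal/mol: on a next step of the class computed alike allow for that much. With no median added, this step's two barriers, 14.2 kcal/mol and 5.8 kcal/mol, are 8.4 kcal/mol apart; the sum with the median, 5.6 kcal/mol, is 0.2 kcal/mol off, within the allowance. The 392 steps counted include this step.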